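`C[C:2]1=[CH:5][CH2:6][CH:3]=[C:9](C2CCCC2)[CH2:10]1`

What does swapping the cyclopentyl group on C9 for a trimethylsiloxy group do to the barrier for losing hydrogen from this ring?

Let us take it slowly and read the drawn reactants first. The cyclopentyl member is `C[C:2]1=[CH:5][CH2:6][CH:3]=[C:9](C2CCCC2)[CH2:10]1` and the trimethylsiloxy member is `C[Si](C)(C)O[C:9]1=[CH:3][CH2:6][CH:5]=[C:2](C)[CH2:10]1`. In both, C2 carries a methyl group and C9 carries the group that varies. The ring runs C2, C5, C6, C3, C9, C10 and back to C2, with C5-C2 and C9-C3 drawn double. The step itself is drawn as `C[C:2]1=[CH:5][CH2:6][CH:3]=[C:9](C2CCCC2)[CH2:10]1>>C[c:2]1[cH:5][cH:6][cH:3][c:9](C2CCCC2)[cH:10]1.[H][H]`. H6-C6 and C10-H10 break, and H6-H10 forms. The varied group therefore stands on no atom that gives up a hydrogen. Its carbon, C9, is bonded directly to C10, and C3 lies between C9 and C6.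

A forecaster reasoned from these structures alone that the transition state would be essentially nonpolar. The forecaster judged the cyclopentyl group to be close to a neutral reference. It thought that the oxygen of the trimethylsiloxy group would conjugate with the C9-C3 double bond in the reactant. The forecaster reasoned that part of this stabilization would be lost on the way up to the transition state. That loss should appear as a higher barrier for the trimethylsiloxy member. The forecaster expected the cyclopentyl member to have the lower barrier and guessed a size for the gap.

What follows is electronic energy at ωB97M-V/def2-TZVP on geometries from B3LYP-D3(BJ)/def2-SVP in the gas phase wherever nothing else is named, with each barrier counted from the minimum at the reactant end of the path. The blind forecast that the cyclopentyl member would have the lower barrier holds: the barrier in electronic energy above the minimum at the reactant end of the path at ωB97M-V/def2-TZVP//B3LYP-D3(BJ)/def2-SVP in the gas phase for the cyclopentyl member, 49.9 kcal/mol, is lower than that for the trimethylsiloxy member, 52.7 kcal/mol. Now the size of the gap: the blind forecast of 1.5 kcal/mol for the gap by which the cyclopentyl member would lie below the other, both barriers taken in electronic energy above the minimum at the reactant end of the path at ωB97M-V/def2-TZVP//B3LYP-D3(BJ)/def2-SVP in the gas phase, came out 1.3 kcal/mol too small, which counts as a hit. Stated as one difference, the barrier in electronic energy above the minimum at the reactant end of the path at ωB97M-V/def2-TZVP//B3LYP-D3(BJ)/def2-SVP in the gas phase of the cyclopentyl member lies 2.8 kcal/mol below that of the trimethylsiloxy member.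

Next come the two transition states, one bond at a time. Bond orders are Wiberg bond orders in the IAO basis and charges are IAO charges, at B3LYP-D3(BJ)/def2-SVP. The group varies on C9, and C10 is its neighbour. The bond to ask about is C10-H10, with H6-C6 beside it. At the transition state of the cyclopentyl member, H6-C6 and C10-H10 are about equally far along. Turning to the other member, H6-C6 and C10-H10 are about equally far along at the transition state of the trimethylsiloxy member.

Now the place of the saddle point on the path. The transition state is central in both members. The reacting atoms and the three bonds can then be set side by side, and the two members are about the same in the mean share of their change in bond order that the three forming and breaking bonds have made, the charge on H6, the charge on C6, the charge on C10, the charge on H10 and the synchronicity, all at the transition state.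

The step ends with the substituted benzene ring and a hydrogen molecule, and the reaction energy in electronic energy between the minima at the two ends of the path at ωB97M-V/def2-TZVP//B3LYP-D3(BJ)/def2-SVP in the gas phase for the trimethylsiloxy member, 2.1 kcal/mol, is higher than that for the cyclopentyl member, 0.8 kcal/mol.

One further pair of barriers remains to be read. The cyclopentyl member also has a barrier for the cyclopentyl member of 46.2 kcal/mol in electronic energy above the minimum at the reactant end of the path at B3LYP-D3(BJ)/def2-SVP in the gas phase. The trimethylsiloxy member has a barrier for the trimethylsiloxy member of 48.7 kcal/mol in electronic energy above the minimum at the reactant end of the path at B3LYP-D3(BJ)/def2-SVP in the gas phase.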